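`Br[C:4]([CH:6]=[CH2:9])=[CH2:1].c1coc(C[CH:7]=[O:3])n1`

We begin with the ring of six atoms in which the bonds change, C1, C4, C6, C9, O3 and C7, and we write the reaction out so that everyone can follow the labels: `Br[C:4]([CH:6]=[CH2:9])=[CH2:1].c1coc(C[CH:7]=[O:3])n1>>Br[C:4]1=[CH:6][CH2:9][O:3][C@H:7](Cc2ncco2)[CH2:1]1`. On the left, C1 and C9 are the two methylene ends of a four-carbon chain, and C4 carries the bromine. C7 and O3 are the carbon and oxygen of the aldehyde group, and C7 is tied through a methylene link to a five-membered ring. On the right, two bonds have formed, C1-C7 and C9-O3. C4-C6 rises to a double bond. C1-C4 and C6-C9 drop to single bonds, and C7-O3 drops to a single bond. The bromine stays on C4.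

The step drawn here, read from left to right, is a hetero-Diels-Alder reaction of a diene with a heterodienophile.

The saddle point on this path is endo. We have one saddle point, then, and several things to ask of it. How high is it? Does that height stay put when we change what we mean by energy? Which way does each new term go? And where does the step end? Before any number goes up on the board, we fix our convention. Here the level is ωB97M-V/def2-TZVP//B3LYP-D3(BJ)/def2-SVP in the gas phase, energies are told in electronic energy and a barrier is measured from the separated molecules, save where something else is named.

We start from the bare electronic energy, where the calculation gives a 21.1 kcal/mol barrier at ωB97M-V/def2-TZVP//B3LYP-D3(BJ)/def2-SVP in the gas phase, in electronic energy, above the separated molecules. Now we move along the list of energies, one term at a time. Zero-point energy is the energy of vibration that every molecule keeps even at absolute zero. Putting that term in, we write down a 23.2 kcal/mol barrier at ωB97M-V/def2-TZVP//B3LYP-D3(BJ)/def2-SVP in the gas phase, in electronic energy with zero-point energy, above the separated molecules. Thermal terms come next, and the enthalpy entry on our board carries a 22.3 kcal/mol barrier at ωB97M-V/def2-TZVP//B3LYP-D3(BJ)/def2-SVP in the gas phase, in enthalpy, above the separated molecules. Free energy is the next entry, and there the saddle point stands at a 36.8 kcal/mol barrier at ωB97M-V/def2-TZVP//B3LYP-D3(BJ)/def2-SVP in the gas phase, in free energy (harmonic, 1 atm), above the separated molecules. Changing the treatment of the low modes, we arrive at a 37.7 kcal/mol barrier at ωB97M-V/def2-TZVP//B3LYP-D3(BJ)/def2-SVP in the gas phase, in free energy (low modes after Grimme, 1 atm), above the separated molecules. The standard state is the remaining item on our list. With the harmonic treatment, the new standard state brings us to a 34.9 kcal/mol barrier at ωB97M-V/def2-TZVP//B3LYP-D3(BJ)/def2-SVP in the gas phase, in free energy (harmonic, 1 M), above the separated molecules. With the low modes treated as before, the board now carries a 35.8 kcal/mol barrier at ωB97M-V/def2-TZVP//B3LYP-D3(BJ)/def2-SVP in the gas phase, in free energy (low modes after Grimme, 1 M), above the separated molecules.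

Every entry so far belongs to the same saddle point. Where, then, does the step lead?

The path ends with a reaction energy of -24.4 kcal/mol at ωB97M-V/def2-TZVP//B3LYP-D3(BJ)/def2-SVP in the gas phase, in electronic energy, between the minima at the two ends of the path.

We also note a reaction energy of -22.3 kcal/mol at B3LYP-D3(BJ)/def2-SVP in the gas phase, in electronic energy, between the minima at the two ends of the path.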